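The step `C[C:5]#[C:1][C:2](C)(C)[CH:7]=O>>C[C:5](=[C:1]=[C:2](C)C)[CH:7]=O` has to make C7-C5 and break C2-C7. The steps of its class are taken from two public data sets and computed anew: those in which the same pattern of bonds between the same elements forms, breaks and changes in order.

The reactant is an open-chain aldehyde whose carbon chain holds an alkyne. C2 is a quaternary carbon: it bears two methyl groups, the formyl carbon C7 and the alkyne carbon C1, and it carries no hydrogen. C7 carries the aldehyde oxygen through a double bond and one hydrogen, and its sole carbon neighbour in the reactant is C2. C1 and C5 are the two ends of the triple bond: C1 has C2 as its other neighbour, and C5 bears a methyl group. All four reacting atoms are carbon, and neither side of the reaction has a ring or a formal charge. Both sides hold the same atoms, so the step is an isomerisation.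

The formyl group has to pass from C2 to C5, across C1, which stays bonded to both. The carbon-oxygen double bond and the hydrogen on C7 appear on both sides. At the saddle point C2, C1, C5 and C7 form a ring of four atoms. C2-C1 rises to a double bond, and C1-C5 drops from a triple to a double bond. The product is an allene: C1 now carries two double bonds, C5 bears a methyl group and the formyl group, and C2 bears its two methyl groups.

Both barriers are electronic energies in the gas phase, counted from the minimum at the reactant end of the path, on geometries from B3LYP-D3(BJ)/def2-SVP. 51.7 kcal/mol at B3LYP/def2-SVP, 51.6 kcal/mol at B3LYP-D3(BJ)/def2-SVP: this step's barrier moves by -0.1 kcal/mol between the two. Its class, 32 steps computed alike, has a median of -0.9 kcal/mol for that change, with eight of ten from -1.7 kcal/mol to -0.5 kcal/mol: this step lies over the upper end of that span. What to allow for on a next step of this class computed alike: 0.8 kcal/mol around the barrier at B3LYP/def2-SVP with the class's median added, as in eight of ten or more of these steps. For this step too the sum came within the allowance: 50.8 kcal/mol, 0.8 kcal/mol from its barrier at B3LYP-D3(BJ)/def2-SVP; the allowance is the longer of the span's two sides, so a step beyond the span's nearer end can still lie within the allowance; without the median added the miss is 0.1 kcal/mol; this step is itself among the 32 steps counted.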